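What can be read off the drawing before any number is asked for? The reactant `CC1(O)C[O:2][CH2:6]1` is a four-membered ring holding one oxygen. C6 is a ring carbon bonded directly to the ring oxygen O2, and it carries two hydrogens, H6a and H6b. Its other ring neighbour is the carbon that bears the methyl group and the hydroxyl group. With labels the step is `CC1(O)C[O:2][CH2:6]1>>C[C@@]1(O)C[O+:2]=[C-:6]1.[H][H]`. C6-H6a breaks, C6-H6b breaks, and H6a-H6b forms, so both hydrogens leave the same carbon as one molecule of dihydrogen. The three reacting atoms C6, H6a and H6b make a ring of three in the transition state. The product `C[C@]1(O)[C-:6]=[O+:2]C1` is drawn with a double bond between O2 and C6, a positive formal charge on the oxygen and a negative one on the carbon.

What would one guess from this alone? The forecaster reasoned that the lone pair on O2 would support the divalent carbon left behind. It still expected a costly step, since two bonds from carbon to hydrogen would have to be given up before the new bond between the hydrogens could pay anything back. The forecaster thought that the small ring would add a penalty and that the methyl and hydroxyl groups would be too remote to help. On the sequence, the forecaster pictured H6b detaching and swinging toward H6a, with the bond between the hydrogens expected to close only afterwards. With so much breaking expected to be done by then, the saddle point should sit late. The forecaster assumed a single smooth crossing, where no intermediate would appear.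

Two conventions have to be known before anything can be checked. On energies, barriers are counted from the minimum at the reactant end of the path; unless something else is named they are given in electronic energy, in the gas phase, at B3LYP-D3(BJ)/def2-SVP. On the bonds, charges are IAO charges and bond orders are Wiberg bond orders in the IAO basis.

Where is the top of the path, and where do the three atoms stand there? The calculation finds that 40% into the stretch of the path in which the bonds change, the electronic energy at B3LYP-D3(BJ)/def2-SVP in the gas phase stands at 89.3 kcal/mol above the minimum at the reactant end of the path; H6a-H6b is 0.95 Å long (bond order 0.39), C6-H6a is 1.27 Å long (0.56), C6-H6b is 1.85 Å long (0.47). How far along is that? On its position, the blind forecast that the transition state would be late does not hold: judged by how far the bond changes have come, the transition state is central.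

How high is the climb, then? The calculation gives a barrier of 89.3 kcal/mol in electronic energy above the minimum at the reactant end of the path at B3LYP-D3(BJ)/def2-SVP in the gas phase. Does a second method on the same geometry say something else? It gives a barrier of 93.1 kcal/mol in electronic energy above the minimum at the reactant end of the path at ωB97M-V/def2-TZVP//B3LYP-D3(BJ)/def2-SVP in the gas phase. On the height, the blind forecast of 85.0 kcal/mol for the barrier in electronic energy above the minimum at the reactant end of the path at B3LYP-D3(BJ)/def2-SVP in the gas phase came out 4.3 kcal/mol too low.

Which bond moves when? The sceptic wants a clear separation here, and asks what the calculation allows to be said. On the sequence, the blind forecast that C6-H6b would change before H6a-H6b along the path has the bond orders at the transition state leaning in its favour: they put C6-H6b ahead, though it does not lead by enough on every measure for a firm call.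

What is left of the two old bonds once the hydrogens have paired, and where is the energy then? The place to look is the product end of the stretch, at the distances from C6 to each hydrogen and at the distance between the hydrogens. There the calculation finds that 98% into the stretch of the path in which the bonds change, the electronic energy at B3LYP-D3(BJ)/def2-SVP in the gas phase stands at 80.0 kcal/mol above the minimum at the reactant end of the path; H6a-H6b is 0.77 Å long (bond order 0.92), C6-H6a is 2.03 Å long (0.07), C6-H6b is 2.65 Å long (0.06).

One question remains: does anything interrupt the way between these points? On the shape of the path, the blind forecast that the path would run in one stage holds: the path has a single stage.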